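The reactant `C[c:8]1[o:9][n:5][c:2](N)[c:3]1O` is a ring of five atoms as drawn: C8, O9, N5, C2 and C3. C8 carries a methyl group, C2 an amino group, C3 a hydroxy group. O9 and N5 are neighbours in the ring and bear no substituent.

The products are `[NH2+]=[C-:2][N:5]=[O:9]` and `C[C:8]#[C:3]O`. The atoms C2, N5 and O9 leave in one fragment with the amino nitrogen, drawn there with a positive formal charge, while C2 is drawn with a negative one. C3 and C8 leave in the other fragment with the hydroxy group and the methyl group.

Reading one side against the other, the ring is cut in two places. C3-C2 breaks, and C8-O9 breaks. In the drawing C3-C8 ends as a triple bond, O9-N5 and the bond from C2 to the amino nitrogen as double bonds, and C2-N5 as a single bond. The whole change reads `C[c:8]1[o:9][n:5][c:2](N)[c:3]1O>>[NH2+]=[C-:2][N:5]=[O:9].C[C:8]#[C:3]O`.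

Three questions are open. How does the molecule look on the way from the ring to the two fragments? Where on that way does the transition state lie? How high is the barrier?

Two conventions come in at this point. For the energies, barriers are counted from the minimum at the reactant end of the path; unless something else is named they are given in electronic energy, in the gas phase, at B3LYP-D3(BJ)/def2-SVP. For the bonds, by bond order is meant the Wiberg bond order in the IAO basis, by charge the IAO charge.

Is there any halt on the way? In the calculation, the path has a single stage, and the reacting atoms form a ring of five atoms at the transition state.

The things to look at along the path are the two ring bonds that are cut, their lengths and their bond orders, with the energy beside them. At one point on the reactant side, 24% into the stretch of the path in which the bonds change, the electronic energy at B3LYP-D3(BJ)/def2-SVP in the gas phase stands at 47.6 kcal/mol above the minimum at the reactant end of the path; C3-C2 is 1.54 Å long (bond order 0.99), C8-O9 is 1.84 Å long (0.76).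

How do the two cuts stand against each other? The computed path says that C8-O9 is half changed at 43% of the stretch of the path in which the bonds change, and that C3-C2 is half changed at 57% of that stretch.

Where is the top of the path? According to the computed profile, the transition state lies at 82% of that stretch. As for its character, judged by how far the bond changes have come, the transition state is late. For the two breaking bonds, at the transition state, C8-O9 and C3-C2 are about equally far along.

How high is that top? The path itself has a barrier in electronic energy above the minimum at the reactant end of the path at B3LYP-D3(BJ)/def2-SVP in the gas phase that comes to 98.0 kcal/mol. A single-point energy on the same geometries yields a barrier in electronic energy above the minimum at the reactant end of the path at ωB97M-V/def2-TZVP//B3LYP-D3(BJ)/def2-SVP in the gas phase that comes to 107.1 kcal/mol.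

What remains is the product end, where the same two distances and the energy are again the things to look at. There, 97% into the stretch of the path in which the bonds change, the electronic energy at B3LYP-D3(BJ)/def2-SVP in the gas phase stands at 96.0 kcal/mol above the minimum at the reactant end of the path; C3-C2 is 2.48 Å long (bond order 0.07), C8-O9 is 2.60 Å long (0.06).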